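Let us start with the drawing: `COC(=O)[C:3]1=[C:8](C)[CH2:4][S@:2](=O)[O:1][CH2:5]1>>COC(=O)[C:3]([C:8](C)=[CH2:4])=[CH2:5].O=[S:2]=[O:1]`. The ring has six members, with S2 and O1 side by side, a methyl group on C8 and a methoxycarbonyl group on C3. C4 holds the sulfur and C5 holds O1. Our second reactant is `C[C:8]1=[C:3](C2CCC2)[CH2:5][O:1][S@:2](=O)[CH2:4]1`, and here a cyclobutyl group stands on C3. The one change sits on C3, which is bonded to C5, the carbon whose bond to O1 breaks. In both rings C4-S2 and C5-O1 break, sulfur dioxide leaves, O1-S2, C3-C5 and C4-C8 rise to double bonds, and C8-C3 drops to a single bond.

What should the group on C3 do to this opening? From the structures the forecaster reasoned that the ring carbons would have to supply electron density to the departing sulfur fragment. It expected partial positive character to gather near C5 as the carbon-oxygen bond stretches. A cyclobutyl group on C3 was expected to feed electron density into the forming system. An ester group would pull electron density away, and it should tolerate that positive character poorly beside its carbonyl. The forecaster reasoned that the conjugation of the ester with the finished diene would arrive only after the barrier. The forecaster concluded that the cyclobutyl member would have the lower barrier, and it guessed how wide the gap would be.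

The setting, unless another is named: electronic energy, ωB97M-V/def2-TZVP//B3LYP-D3(BJ)/def2-SVP, the gas phase, with a barrier measured from the reactant at its lowest located minimum. On the direction of the effect, the blind forecast that the cyclobutyl member would have the lower barrier does not hold: the barrier in electronic energy above the reactant at its lowest located minimum at ωB97M-V/def2-TZVP//B3LYP-D3(BJ)/def2-SVP in the gas phase for the cyclobutyl member, 25.8 kcal/mol, is higher than that for the methoxycarbonyl member, 24.1 kcal/mol. As for the size of the gap, the blind forecast of 2.0 kcal/mol for the gap by which the cyclobutyl member would lie below the other, both barriers taken in electronic energy above the reactant at its lowest located minimum at ωB97M-V/def2-TZVP//B3LYP-D3(BJ)/def2-SVP in the gas phase, came out 3.7 kcal/mol too large. Going from the methoxycarbonyl member to the cyclobutyl member, the barrier in electronic energy above the reactant at its lowest located minimum at ωB97M-V/def2-TZVP//B3LYP-D3(BJ)/def2-SVP in the gas phase of the cyclobutyl member lies 1.7 kcal/mol above that of the methoxycarbonyl member.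

Now we look inside each transition state, on the exo path in both members, with six reacting atoms in a ring. Bond orders are Wiberg bond orders in the IAO basis, at B3LYP-D3(BJ)/def2-SVP. The group stands on C3, beside C5. The next bond to ask about is C5-O1. The two members are about the same in the mean share of their change in bond order that the two breaking bonds have made, the share of its change in bond order that C5-O1 has made and the synchronicity, all at the transition state. From C5 we walk round the ring to the sulfur end. Over there, C4-S2 stands at 58% of its change in bond order at the transition state of the methoxycarbonyl member, while C4-S2 stands at 53% of its change in bond order at the transition state of the cyclobutyl member. For the methoxycarbonyl member we can also compare its two breaking bonds: at the transition state of the methoxycarbonyl member, C4-S2 and C5-O1 are about equally far along.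

Where on the path does the saddle point sit? The transition state is central in both members. Where does the step end? With the diene and sulfur dioxide apart, the reaction energy in electronic energy between the separate, relaxed molecules of the two sides at ωB97M-V/def2-TZVP//B3LYP-D3(BJ)/def2-SVP in the gas phase for the methoxycarbonyl member, 10.6 kcal/mol, is higher than that for the cyclobutyl member, 8.6 kcal/mol. We close with a second pair of barriers: the barrier in electronic energy above the reactant at its lowest located minimum at B3LYP-D3(BJ)/def2-SVP in the gas phase for the cyclobutyl member, 20.3 kcal/mol, is higher than that for the methoxycarbonyl member, 18.9 kcal/mol.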